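`CO[B:5](OC)[C@H:4]1[CH:8]=[CH:9][CH:2]=[C:3]1c1ccncc1>>CO[B:5](OC)[C:3]1(c2ccncc2)[CH:4]=[CH:8][CH:9]=[CH:2]1`

`CO[B:5](OC)[C@@H:4]1[CH:8]=[CH:9][CH:2]=[C:3]1OC>>CO[B:5](OC)[C:3]1(OC)[CH:4]=[CH:8][CH:9]=[CH:2]1`

One class holds both reactions shown: taken from left to right as drawn, either one is a [1,5]-sigmatropic shift of a boryl group around a cyclopentadiene ring.

Common to the 4-pyridyl member and the methoxy member are the five-membered carbon ring and the dimethoxyboryl group, whose boron atom is B5. On the left-hand side of each reaction, B5 is attached to C4, a ring carbon that also carries a hydrogen, and the ring has its double bonds between C8 and C9 and between C2 and C3. On the right-hand side, B5 is attached to C3, which has four single bonds, and the ring has its double bonds between C4 and C8 and between C2 and C9. The bond changes are the same in both reactions. The B5-C3 bond forms and the B5-C4 bond breaks. C4-C8 rises to a double bond, and C2-C9 rises to a double bond. C3-C2 drops to a single bond, and C9-C8 drops to a single bond. The one group changed from member to member stands on C3: a 4-pyridyl ring, attached through the ring carbon opposite its nitrogen, in the 4-pyridyl member, and a methoxy group, attached through its oxygen, in the methoxy member. On the left-hand side, this group sits on a doubly bonded ring carbon next to C4, the atom holding B5. On the right-hand side, it shares C3 with B5. On both sides, it therefore sits directly on an atom whose bonds change.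

A difference of 1.0 kcal/mol or less is too close to call; above that, the lower reaction energy is the more negative or less positive one; neither kind of energy has structures of its own: structures and harmonic frequencies are those of B3LYP-D3(BJ)/def2-SVP; the reaction energies compared come from the single level B3LYP-D3(BJ)/def2-SVP, for the gas phase; either member's reaction energy is a difference between the reactant and the product, each at its lowest located minimum: right-hand side less left-hand side; free energy is meant at 298.15 K, with each molecule as an ideal gas at 1 atm.

The 4-pyridyl member has a reaction energy of 11.2 kcal/mol in electronic energy, the methoxy member one of 13.6 kcal/mol: a difference of 2.4 kcal/mol, and the 4-pyridyl member lies lower.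

In free energy, 10.8 kcal/mol is computed as the reaction energy of the 4-pyridyl member, 13.2 kcal/mol as that of the methoxy member, so that the 4-pyridyl member lies 2.4 kcal/mol lower.

The difference, the methoxy member's reaction energy less the 4-pyridyl member's, is itself a reaction energy: that of a formal exchange, the methoxy member's reaction run forwards and the 4-pyridyl member's run backwards.

The step from electronic energy to free energy changes the reaction energy of the 4-pyridyl member by -0.4 kcal/mol and that of the methoxy member by -0.4 kcal/mol: the difference stays at +2.4 kcal/mol, the same to the tenth.

For this class the count runs over 65 pairs, which draw on 50 reactions: signs aside, the median is 0.3 kcal/mol for a reaction energy's shift and 0.3 kcal/mol for a difference's change, and 0.7 kcal/mol bounds the change in eight pairs out of ten; ranking is possible in electronic energy for 47 pairs: in free energy the ranking comes out the same in 42, opposite in none, too close to call in 5; this pair was itself counted.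

If the pair is a new one of this class, no correction is applied: the difference in electronic energy is taken over in free energy, and eight times out of ten that misses by 0.7 kcal/mol or less; of the 47 ranked pairs the ranking survives in 42; in this class one reaction energy alone shifts no more than a difference changes: 0.3 kcal/mol against 0.3 kcal/mol in the median; what is measured is the change of the kind of energy, not the error of the harmonic treatment.

In this pair the difference is the same to the tenth at both settings, within the rule's 0.7 kcal/mol; the 4-pyridyl member stays the lower member, in electronic energy and in free energy.

How often such an estimate holds was counted on some computed cases of the class; for further cases it may hold less often.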